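The drawn reaction, `O=[N+]([O-])c1ccc([C:5]#[C:2][CH2:7][O:8][CH:6]=[CH2:3])cc1>>O=[N+]([O-])c1ccc([C:5]([CH2:3][CH:6]=[O:8])=[C:2]=[CH2:7])cc1`, puts a para-nitrophenyl group on C5, one end of the alkyne C2-C5. As drawn, from left to right, this step is a propargyl Claisen-type [3,3]-sigmatropic rearrangement to an allene. The reactant is an ether. Its oxygen O8 links two carbon fragments: on one side the vinyl group made of C6 and C3, on the other the methylene carbon C7, and C7 stands on C2, the second alkyne carbon. C5 bears no hydrogen; its partners are the benzene ring and C2. C2 likewise bears no hydrogen and is bonded to C5 and C7 alone. C6 carries one hydrogen and C3, the terminal carbon of the vinyl group, carries two. The nitro group stands para to C5 on the benzene ring, with a formal positive charge on its nitrogen and a formal negative charge on one of its oxygens; it lies outside the set of reacting atoms. In this step the new bond C3-C5 forms, joining the vinyl terminus to the alkyne carbon that bears the benzene ring. O8-C7 breaks, the bond between the ether oxygen and the methylene carbon. C6-O8 rises to a double bond, C3-C6 drops to a single bond, C7-C2 rises to a double bond, and the triple bond C2-C5 becomes a double bond. At the saddle point the reacting atoms form a ring of six atoms: C3, C5, C2, C7, O8 and C6. The product, `[CH2:7]=[C:2]=[C:5]([CH2:3][CH:6]=[O:8])c1ccc([N+](=O)[O-])cc1`, is new in two places: an allene running through C5, C2 and C7, with C5 now bearing the benzene ring and C3, and an aldehyde group at C6, attached to C5 through the methylene carbon C3. Gas phase, electronic energies, barriers from the reactant at its lowest located minimum; the geometries come from B3LYP-D3(BJ)/def2-SVP. 29.7 kcal/mol at B3LYP-D3(BJ)/def2-SVP, 34.0 kcal/mol at ωB97M-V/def2-TZVP: this step's barrier moves by +4.3 kcal/mol between the two. In its class, 112 steps computed alike, the same change comes to +4.7 kcal/mol in the median and to between +4.0 kcal/mol and +6.5 kcal/mol in eight of ten: this step lies inside that span. What to allow for on a next step of this class computed alike: 1.8 kcal/mol around the barrier at B3LYP-D3(BJ)/def2-SVP with the class's median added, as in eight of ten or more of these steps. Tried on this step: 34.4 kcal/mol expected, 34.0 kcal/mol found at ωB97M-V/def2-TZVP: off by 0.4 kcal/mol, inside the allowance.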